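Start with the groups as drawn in `[H]/[N:2]=[CH:5]\C.N[CH2:4][CH2:6][OH:9]>>[O:9]=[CH2:6].C[CH:5]([NH2:2])[CH2:4]N`. One partner is the imine of acetaldehyde: C5 carries a methyl group and one hydrogen, and its double bond runs to N2, which carries one hydrogen. The other partner is the amino alcohol aminoethanol, a two-carbon chain: C4 carries an amino group and two hydrogens, C6 carries two hydrogens and O9, and O9 carries H9. The amino group on C4 and the methyl group on C5 sit directly on reacting atoms, but their own bonds stay as drawn. All four species are neutral as drawn, and none has a ring. One step links these two molecules to the two products. Its class: steps of two public data sets, computed anew, in which bonds between the same elements form, break and change their order in the same pattern.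

Two bonds form and two break. C4-C5 forms, joining the amino-bearing carbon of the alcohol to the imine carbon. C6-C4 breaks, which cuts the carbon chain of the alcohol. O9-H9 breaks and H9-N2 forms, so H9 passes from the oxygen to the imine nitrogen. C6-O9 rises to a double bond, and C5-N2 drops to a single bond. At the saddle point the reacting atoms form a ring of six atoms: C4, C5, N2, H9, O9 and C6.

New on the product side are formaldehyde, made of C6 and O9 with the two hydrogens of C6, and a diamine on a three-carbon chain. In the diamine, C5 bears the methyl group, one hydrogen, C4 and N2, now an amino group, and C4 keeps its own amino group.

Geometries from B3LYP-D3(BJ)/def2-SVP; on them electronic energies in the gas phase, barriers from the separated molecules. 58.9 kcal/mol at B3LYP/def2-SVP, 51.6 kcal/mol at B3LYP-D3(BJ)/def2-SVP: this step's barrier moves by -7.3 kcal/mol between the two. Of its class 130 steps are computed alike: for them that move has a median of -6.7 kcal/mol, and eight of ten lie between -8.1 kcal/mol and -5.5 kcal/mol: this step lies inside that span. A next step of this class computed alike: its barrier at B3LYP/def2-SVP plus the class's median, give or take 1.4 kcal/mol, is what to expect at B3LYP-D3(BJ)/def2-SVP: it held in eight of ten or more of these steps. For this step the sum is 52.2 kcal/mol and the barrier at B3LYP-D3(BJ)/def2-SVP 51.6 kcal/mol: 0.6 kcal/mol apart, within the allowance; taken as it is, the barrier at B3LYP/def2-SVP misses that at B3LYP-D3(BJ)/def2-SVP by 7.3 kcal/mol; this step is one of the 130 steps counted.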